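`Cl[C:4]1=[C:3](C2CCC2)[C@H:5]2CC[C@@H:2]1[C:9]2=[O:1]`

Question: how far along its path does the saddle point of this step lie, and does the step go with its class in that respect?

Chlorine sits on C4 and a cyclobutyl group sits on C3, and these two carbons are joined by the drawn double bond. C4 is bonded to the bridgehead carbon C2, and C3 is bonded to the bridgehead carbon C5. Each bridgehead carries one hydrogen and one methylene carbon, and the two methylene carbons are bonded to each other. C9 is the carbonyl carbon: it is bonded to O1 and to both bridgeheads and carries nothing else. C2 and C5 are both stereocentres as drawn.

The step as drawn is `Cl[C:4]1=[C:3](C2CCC2)[C@H:5]2CC[C@@H:2]1[C:9]2=[O:1]>>[O+:1]#[C-:9].Cl[C:4]1=[CH:2]CC[CH:5]=[C:3]1C1CCC1`. The reactant is the ketone `O=C1[C@H]2CC[C@@H]1C(C1CCC1)=C2Cl`, and the products are carbon monoxide `[C-]#[O+]` and the diene `ClC1=CCCC=C1C1CCC1`. The step drawn here, read from left to right, is a cheletropic loss of carbon monoxide from a cyclic ketone to a diene.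

Three bridges join C2 and C5 in the ketone: C9 alone, the pair C4 and C3, and the two methylene carbons. The bicyclic skeleton has seven carbons. C2-C9 breaks and C5-C9 breaks, so C9 leaves with O1 as carbon monoxide. No bond forms between atoms that were apart. C9-O1 goes from the drawn double bond of the ketone to the drawn triple bond of carbon monoxide. C2-C4 rises to a double bond, C3-C5 rises to a double bond, and C4-C3 drops to a single bond. The diene has a six-membered ring. That ring holds C2, C4, C3, C5 and the two methylene carbons, all of them already linked in this sequence in the ketone. Chlorine stays on C4, the cyclobutyl group stays on C3, and C2 and C5 each keep their hydrogen. The two bonds that break share C9, and their other ends differ in their neighbours: C2 is bonded to the carbon with chlorine, C5 to the carbon with the cyclobutyl group. The four-membered ring of the cyclobutyl group has no bond on the list of changes.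

A bond's progress is the share made of its change in Wiberg bond order from end to end of the path; the energies, electronic, in the gas phase, at B3LYP-D3(BJ)/def2-SVP, count from the minimum at the reactant end of the path. This step's barrier is 34.1 kcal/mol and its reaction energy +7.0 kcal/mol. At the saddle point C2-C9 measures 2.09 Å (bond order 0.40) and C5-C9 measures 2.09 Å (bond order 0.40). There the two breaking bonds have come 56% of their way on the mean; in its class, 333 steps computed alike, the median is 58% and eight of ten lie between 56% and 60%: this step lies at the lower edge of that span, within a point of its end. These steps split at their median reaction energy, +28.4 kcal/mol: the less uphill half has its saddle points at a median of 57%, the other half at 58%: within a point of each other: in this class the two halves do not part; this step is of the less uphill half. Three classes computed alike, in the order of their median reaction energies, each with that median and with the median of how far the bonds have come at its saddle points: a 1,3-dipolar cycloaddition of a nitrile ylide to an alkyne, 46 steps: -91.5 kcal/mol, 16%; a [3,3]-sigmatropic rearrangement of an allylic imidate to an amide (the Overman type), 90 steps: -19.1 kcal/mol, 45%; this step's class, 333 steps: +28.4 kcal/mol, 58%. On a next step of this step's class allow for 2 points to either side of the class's median: eight of ten or more of its steps lie within that.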